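`CNC(=O)[CH2:7]/[CH:6]=[CH:1]\[CH:2]=[CH2:3]`

Student: How high is the barrier when H7 moves from C7 to C3 through the transition state with the amide carbonyl group s-trans to the forming C7-C6 double bond, and what does that transition state look like?

Tutor: Let me begin with somebody who saw only the drawn structures and had to answer your question blind. The forecaster thought at once of the conjugation in the product. The forecaster reasoned that the product joins the amide carbonyl group to both double bonds, while it pictured the reactant with a saturated carbon standing between them. The step should therefore release energy, and the forecaster concluded that the transition state would be early.

Then came the shape of the path. The forecaster mistakenly argued that the s-trans arrangement, which in fact describes only how the carbonyl group is turned, would leave the two ends of the carbon chain pointing apart. The hydrogen would then have to cross an open, twisted gap with poor overlap at both ends. The forecaster expected this to be costly and guessed a barrier above the usual range for a hydrogen shift of this kind. The amide group was thought to soften that cost only slightly.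

For the two distances, the forecaster reasoned that the bond to C7 should be stretched yet still shorter than the new bond to C3. The forecaster judged C7 the better partner for a partly transferred hydrogen since the carbonyl group stands next to it. The supposed open framework was expected to lengthen both distances somewhat.

Now let us read the structures ourselves. The reactant is `CNC(=O)[CH2:7]/[CH:6]=[CH:1]\[CH:2]=[CH2:3]` and the product is `CNC(=O)/[CH:7]=[CH:6]/[CH:1]=[CH:2]\[CH3:3]`. H7-C7 breaks and H7-C3 forms. Between these two carbons lies the chain C6, C1, C2. As drawn, C7-C6 rises to a double bond and C6-C1 drops to a single bond. Likewise C1-C2 rises to a double bond and C2-C3 drops to a single bond.

The geometry comes next. On the reactant side the optimised structure has H7-C7 at 1.10 Å at the reactant end of the path. At the saddle point the same hydrogen is found with H7-C7 at 1.43 Å at the transition state. For this breaking bond, the forecast of 1.38 Å for H7-C7 came out 0.05 Å too short, which counts as a hit. On the other side of the hydrogen the calculation finds H7-C3 at 1.44 Å. The forecast of 1.52 Å for H7-C3 came out 0.08 Å too long, which counts as a hit.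

How far have the two bonds come at that point? One convention is needed here: bond orders are Wiberg bond orders in the IAO basis and charges are IAO charges, at B3LYP-D3(BJ)/def2-SVP. The saddle point shows H7-C7 with a bond order of 0.46 at the transition state and H7-C3 with a bond order of 0.45. Expressed as progress, on average the two forming and breaking bonds stand at 49% of their change in bond order. Turning to where the saddle point lies on the path, the blind forecast that the transition state would be early does not hold: the saddle point is central.

The carbon chain takes part as well, and the computed structure carries C7-C6 with a bond order of 1.32 at the transition state and C6-C1 with a bond order of 1.49. The other two bonds of the chain are C1-C2 with a bond order of 1.43 and C2-C3 with a bond order of 1.41. As for the course of the whole change, along the path the bonds change in one stage.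

That leaves the energies, and a word on how they are counted: the level is ωB97M-V/def2-TZVP//B3LYP-D3(BJ)/def2-SVP in the gas phase and the energies are given in free energy (harmonic, 1 atm), unless something else is named; a barrier is counted from the reactant at its lowest located minimum. Across the step the calculation arrives at a reaction energy of -3.0 kcal/mol in free energy (harmonic, 1 atm) between the separate, relaxed molecules of the two sides at ωB97M-V/def2-TZVP//B3LYP-D3(BJ)/def2-SVP in the gas phase. Your main question is answered by a barrier in free energy (harmonic, 1 atm) above the reactant at its lowest located minimum at ωB97M-V/def2-TZVP//B3LYP-D3(BJ)/def2-SVP in the gas phase that comes to 36.6 kcal/mol. Against that number, the blind forecast of 52.0 kcal/mol for the barrier in free energy (harmonic, 1 atm) above the reactant at its lowest located minimum at ωB97M-V/def2-TZVP//B3LYP-D3(BJ)/def2-SVP in the gas phase came out 15.4 kcal/mol too high.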